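Start with the bonds. The diene `Cl/[CH:9]=[CH:10]/[CH:11]=[CH2:6]` has to make two new carbon-carbon bonds, one at C9, which carries a chlorine, and one at C6, the methylene end. Along its chain C6-C11 and C10-C9 drop to single bonds, and C11-C10 rises to a double bond. The quinone `O=C1C=C(Cl)C(=O)[CH:1]=[CH:7]1` has a ring double bond C1-C7, with a hydrogen on each carbon. The same molecule, labelled as `O=C1C=CC(=O)[CH:8]=[C:5]1Cl`, has a second ring double bond, C8-C5, with a chlorine on C5. Whichever of the two reacts drops to a single bond.

That makes a fork with four ways of joining the atoms. Take the C1-C7 bond. C6-C7 and C9-C1 form on path 1 and path 2, and C6-C1 and C9-C7 form on path 3 and path 4. The second ring double bond offers the same choice. C6-C8 and C9-C5 form on path 8 and path 7, and C6-C5 and C9-C8 form on path 5 and path 6. Each way of joining comes as an endo and an exo transition state, and the reacting atoms form a ring of six atoms in all eight: path 1, path 3, path 7 and path 5 are endo, and path 2, path 4, path 8 and path 6 are exo. Written out, path 1 is `Cl/[CH:9]=[CH:10]/[CH:11]=[CH2:6].O=C1C=C(Cl)C(=O)[CH:1]=[CH:7]1>>O=C1C=C(Cl)C(=O)[C@H:1]2[C@@H:9](Cl)[CH:10]=[CH:11][CH2:6][C@@H:7]12`.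

Does the double bond with the chlorine or the one without it come to the smaller barrier? Does the way round matter, or endo against exo? How far has each new bond come at each transition state, and how high is each barrier?

The bond orders are of Wiberg's kind, in the IAO basis and the charges are IAO charges, at B3LYP-D3(BJ)/def2-SVP. Across the fork, the transition state is early in all eight paths.

Take path 1, the endo form on the hydrogen-bearing double bond. The optimised structure has C6-C7 at 2.08 Å and C9-C1 at 2.38 Å at the transition state of path 1. Counting the height of this saddle point needs a convention: what follows is electronic energy at ωB97M-V/def2-TZVP on geometries from B3LYP-D3(BJ)/def2-SVP in the gas phase wherever nothing else is named, with each barrier counted from the separated molecules. This structure has a 13.4 kcal/mol barrier in electronic energy above the separated molecules at ωB97M-V/def2-TZVP//B3LYP-D3(BJ)/def2-SVP in the gas phase on path 1.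

Path 8 is the exo form on the chlorine-bearing double bond, with C6 joined to C8. Its saddle point has C6-C8 at 2.01 Å and C9-C5 at 2.55 Å at the transition state of path 8, and at the transition state of path 8, C9-C5 is less advanced than C6-C8. The calculation comes to a 17.3 kcal/mol barrier in electronic energy above the separated molecules at ωB97M-V/def2-TZVP//B3LYP-D3(BJ)/def2-SVP in the gas phase on path 8.

Path 3 is endo on the hydrogen-bearing double bond, with C6 joined to C1. Its saddle point shows C6-C1 at 2.13 Å and C9-C7 at 2.32 Å at the transition state of path 3. It comes with a 13.7 kcal/mol barrier in electronic energy above the separated molecules at ωB97M-V/def2-TZVP//B3LYP-D3(BJ)/def2-SVP in the gas phase on path 3.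

Path 7 is the endo partner of path 8. The computed structure has C6-C8 at 1.96 Å and C9-C5 at 2.65 Å at the transition state of path 7, and at the transition state of path 7, C6-C8 is further along than C9-C5. Here the energy is a 14.2 kcal/mol barrier in electronic energy above the separated molecules at ωB97M-V/def2-TZVP//B3LYP-D3(BJ)/def2-SVP in the gas phase on path 7.

Path 4 pairs the atoms of path 3 in the exo form. There the optimised geometry has C6-C1 at 2.16 Å and C9-C7 at 2.33 Å at the transition state of path 4. It carries a 17.2 kcal/mol barrier in electronic energy above the separated molecules at ωB97M-V/def2-TZVP//B3LYP-D3(BJ)/def2-SVP in the gas phase on path 4.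

Path 5 joins C6 to C5, the carbon with the chlorine, in the endo form. The saddle point has C6-C5 at 2.20 Å and C9-C8 at 2.21 Å at the transition state of path 5, and at the transition state of path 5, C9-C8 and C6-C5 are about equally far along. That structure shows a 16.2 kcal/mol barrier in electronic energy above the separated molecules at ωB97M-V/def2-TZVP//B3LYP-D3(BJ)/def2-SVP in the gas phase on path 5.

Path 6 is the exo form of that pairing. Its geometry has C6-C5 at 2.19 Å and C9-C8 at 2.27 Å at the transition state of path 6, and at the transition state of path 6, C6-C5 and C9-C8 are about equally far along. The energy here is a 19.3 kcal/mol barrier in electronic energy above the separated molecules at ωB97M-V/def2-TZVP//B3LYP-D3(BJ)/def2-SVP in the gas phase on path 6.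

Path 2 has the atoms of path 1 in the exo form. The computed structure shows C6-C7 at 2.13 Å and C9-C1 at 2.37 Å at the transition state of path 2. It comes with a 17.0 kcal/mol barrier in electronic energy above the separated molecules at ωB97M-V/def2-TZVP//B3LYP-D3(BJ)/def2-SVP in the gas phase on path 2.

Now the barriers side by side. The lowest barriers in electronic energy above the separated molecules at ωB97M-V/def2-TZVP//B3LYP-D3(BJ)/def2-SVP in the gas phase in the series are about the same: 13.4 kcal/mol on path 1, 13.7 kcal/mol on path 3 and 14.2 kcal/mol on path 7. The barrier in electronic energy above the separated molecules at ωB97M-V/def2-TZVP//B3LYP-D3(BJ)/def2-SVP in the gas phase of path 3 and that of path 1 lie 0.3 kcal/mol apart, which counts as about the same, and path 1 and path 3 lie too close to name a winner. Between the two endo paths on the chlorine-bearing double bond, the barrier in electronic energy above the separated molecules at ωB97M-V/def2-TZVP//B3LYP-D3(BJ)/def2-SVP in the gas phase on path 5, 16.2 kcal/mol, is higher than that on path 7, 14.2 kcal/mol. Among the exo paths, the barrier in electronic energy above the separated molecules at ωB97M-V/def2-TZVP//B3LYP-D3(BJ)/def2-SVP in the gas phase on path 4, 17.2 kcal/mol, and that on path 8, 17.3 kcal/mol, are about the same. The highest barrier in electronic energy above the separated molecules at ωB97M-V/def2-TZVP//B3LYP-D3(BJ)/def2-SVP in the gas phase in the series is 19.3 kcal/mol, on path 6, and the eight paths span a range of 5.9 kcal/mol between the lowest and the highest value of the barrier in electronic energy above the separated molecules at ωB97M-V/def2-TZVP//B3LYP-D3(BJ)/def2-SVP in the gas phase in the series.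

Beyond the saddle points lie the adducts, such as `O=C1C(Cl)=CC(=O)[C@@H]2CC=C[C@H](Cl)[C@H]12` from path 1 and `O=C1C=CC(=O)[C@@]2(Cl)CC=C[C@H](Cl)[C@@H]12` from path 6. For the adduct of path 1, the calculation has a reaction energy on path 1 of -43.8 kcal/mol in electronic energy between the separate, relaxed molecules of the two sides at ωB97M-V/def2-TZVP//B3LYP-D3(BJ)/def2-SVP in the gas phase. The adduct of path 6 comes to a reaction energy on path 6 of -43.7 kcal/mol in electronic energy between the separate, relaxed molecules of the two sides at ωB97M-V/def2-TZVP//B3LYP-D3(BJ)/def2-SVP in the gas phase.

Does the reaction energy go along with the barrier here?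

Among the eight paths, in eight of the ten pairs that differ in both, the lower barrier in electronic energy above the separated molecules at ωB97M-V/def2-TZVP//B3LYP-D3(BJ)/def2-SVP in the gas phase goes with the higher reaction energy between the separate, relaxed molecules of the two sides, in the other two with the lower; in ten further pairs the barrier differs though the reaction energy does not.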